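`COC(=O)[C@@H]1[C@H](S(C)(=O)=O)[C@:7]2(C)[N:2]=[CH:4][C@H:5]1[N:1]=[N:9]2`

Notes to self, structures first. In the bicyclic reactant, C7 carries a methyl group and is bonded to N2, N9 and the carbon bearing the sulfonyl group. C5 carries a hydrogen and is bonded to N1, C4 and the carbon bearing the ester group. C4 is a plain imine carbon, double-bonded to N2.

The whole step as drawn: `COC(=O)[C@@H]1[C@H](S(C)(=O)=O)[C@:7]2(C)[N:2]=[CH:4][C@H:5]1[N:1]=[N:9]2>>COC(=O)[C@@H]1[C@H](S(C)(=O)=O)[C:7](C)=[N:2][CH:4]=[CH:5]1.[N:1]#[N:9]`.

Reading left to right, C7-N9 and N1-C5 break, C7-N2 and C5-C4 each rise to a double bond, and C4-N2 drops to a single bond. N1 and N9 leave as `N#N`, and `COC(=O)[C@H]1C=CN=C(C)[C@H]1S(C)(=O)=O` is the ring left behind.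

As drawn, from left to right, this step is a retro-Diels-Alder loss of dinitrogen from the bicyclic adduct of an azine and an alkene.

From the structures alone, one would expect a moderate climb. The forecaster reasoned that the methyl group on C7 should stabilise the developing double bond there. It also reasoned that the exceptional stability of the leaving dinitrogen should ease the step. The forecaster concluded that forming dinitrogen and a conjugated ring should make the reaction strongly exothermic.

Now for actual energies. Energies are given in electronic energy at ωB97M-V/def2-TZVP//B3LYP-D3(BJ)/def2-SVP in the gas phase, unless something else is named, and a barrier is counted from the reactant at its lowest located minimum.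

The saddle point sits at a barrier of 10.9 kcal/mol in electronic energy above the reactant at its lowest located minimum at ωB97M-V/def2-TZVP//B3LYP-D3(BJ)/def2-SVP in the gas phase. On the height of that saddle point, the blind forecast of 24.0 kcal/mol for the barrier in electronic energy above the reactant at its lowest located minimum at ωB97M-V/def2-TZVP//B3LYP-D3(BJ)/def2-SVP in the gas phase lies 13.1 kcal/mol over the calculated value.

Next, the same saddle point in other kinds of energy. With vibrations included, the entry is a barrier of 9.0 kcal/mol in electronic energy with zero-point energy above the reactant at its lowest located minimum at ωB97M-V/def2-TZVP//B3LYP-D3(BJ)/def2-SVP in the gas phase.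

The enthalpy of activation is the enthalpy of the saddle point minus that of the reactant, so it carries the zero-point energy and the thermal energy of motion.

Here the calculation has a barrier of 9.3 kcal/mol in enthalpy above the reactant at its lowest located minimum at ωB97M-V/def2-TZVP//B3LYP-D3(BJ)/def2-SVP in the gas phase. The harmonic treatment then gives a barrier of 8.5 kcal/mol in free energy (harmonic, 1 atm) above the reactant at its lowest located minimum at ωB97M-V/def2-TZVP//B3LYP-D3(BJ)/def2-SVP in the gas phase. Treating the low modes differently, in the other standard state, yields a barrier of 8.6 kcal/mol in free energy (low modes after Grimme, 1 M) above the reactant at its lowest located minimum at ωB97M-V/def2-TZVP//B3LYP-D3(BJ)/def2-SVP in the gas phase.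

Now keep the geometries and swap the method. Side by side, the barrier in electronic energy above the reactant at its lowest located minimum in the gas phase, always with the saddle point and the minima on both sides as optimised at B3LYP-D3(BJ)/def2-SVP, comes to 7.2 kcal/mol at B3LYP-D3(BJ)/def2-SVP, 6.4 kcal/mol at B3LYP/6-31G(d), 10.3 kcal/mol at M06-2X/6-31G(d), 10.9 kcal/mol at ωB97X-D/6-311+G(d,p) and 10.9 kcal/mol at ωB97M-V/def2-TZVP.

Continuum media come last. For the first medium, going from the gas phase to the SMD (solvation model based on density) continuum model of toluene at B3LYP-D3(BJ)/def2-SVP, in electronic energy, moves the barrier, counted from the reactant at its lowest located minimum, by 0.9 kcal/mol, which counts as about the same. Turning to the other medium, going from the gas phase to the SMD (solvation model based on density) continuum model of acetonitrile at B3LYP-D3(BJ)/def2-SVP, in electronic energy, raises the barrier, counted from the reactant at its lowest located minimum, by 1.9 kcal/mol.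

Last, where the step leads. The path ends with a reaction energy of -39.3 kcal/mol in electronic energy between the minima at the two ends of the path at ωB97M-V/def2-TZVP//B3LYP-D3(BJ)/def2-SVP in the gas phase. The separated products give a reaction energy of -37.4 kcal/mol in electronic energy between the separate, relaxed molecules of the two sides at ωB97M-V/def2-TZVP//B3LYP-D3(BJ)/def2-SVP in the gas phase. The blind forecast of -45.0 kcal/mol for the reaction energy in electronic energy between the separate, relaxed molecules of the two sides at ωB97M-V/def2-TZVP//B3LYP-D3(BJ)/def2-SVP in the gas phase lies 7.6 kcal/mol under the calculated value.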